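`[Pd+:2]([c:1]1ccc2c(ccn2C(=O)/C=C/c2ccccc2)c1)(<-[P:4](c1ccccc1-c1ccccc1)(C(C)(C)C)C(C)(C)C)<-[OH:6][B-:3](O)(O)[c:5]1cccs1>>[Pd:2]([c:1]1ccc2c(ccn2C(=O)/C=C/c2ccccc2)c1)(<-[P:4](c1ccccc1-c1ccccc1)(C(C)(C)C)C(C)(C)C)([c:5]1cccs1)<-[OH:6][B:3](O)O` A student asks: how high is the barrier of this step? Start at the far end of the drawing, with the phenyl ring on the alkene. Walk through the carbonyl to the indole nitrogen, then across the indole ring to C1, which is bonded to Pd2, the metal with the positive charge. Pd2 also holds P4 and O6. P4 belongs to biphenylyl di-tert-butylphosphine. O6 leads to B3, which carries the negative charge, two further hydroxyl groups and the thienyl ring through C5. The step is an aryl transfer from boron to palladium (a transmetalation). This is one step of the cycle, from a complex taken as formed. One bond is made, Pd2-C5, and one is lost, C5-B3.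

The forecaster noticed the opposite charges on Pd2 and B3 first, and it read the site opposite P4 as poorly filled, a place where the electron-rich thienyl ring could lean in. It took the start to be partly pre-organised, with the pi face of the ring near the metal, and counted that as adding somewhat to the barrier. It pictured the saddle point as a compact ring of Pd2, O6, B3 and C5, with C5 bridging the two centres while boron began to flatten. It judged thienyl a good migrating group, with a nucleophilic ipso carbon and a ring able to spread positive charge, but weighed this against entry opposite a strongly donating phosphine, in a site crowded by the tert-butyl groups and the biphenyl, and settled on a moderate barrier. It thought the loss of internal charge separation should make the step clearly downhill, with the strong influence of P4 and C1 on the bonds opposite them limiting the gain. It also pictured the forming bond at the saddle point somewhat beyond its final length, and the breaking bond moderately stretched.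

All of this is for the gas phase, in electronic energy, with barriers taken from the minimum where the step starts. The level is a learned one: OrbMol v2, a neural network potential that copies ωB97M-V/def2-TZVPD; only one starting conformer was followed. The answer to the question is a saddle point 10.6 kcal/mol above the start. The guess for the barrier, 13.0 kcal/mol, lay 2.4 kcal/mol too high. Counted from the start, the final form is 4.1 kcal/mol lower. The final form sits behind a return barrier of 14.7 kcal/mol. On end minus start the forecaster said -12.0 kcal/mol, which is 7.9 kcal/mol too low.

Now the geometry. At the transition state C5 stands opposite P4, and O6 opposite C1. In the form it leaves Pd2-O6 is 2.15 Å, at the transition state 2.17 Å. At the transition state Pd2-C1 comes to 1.99 Å; it is 1.98 Å in the form it leaves and 1.98 Å in the form it reaches. At the transition state the angle C1-Pd2-O6 comes to 167°; it is 168° in the form it leaves and 168° in the form it reaches. In the form it leaves the sum of the three oxygen-boron-oxygen angles at B3 is 331°, at the transition state 342°, in the form it reaches 360°. At the transition state Pd2-C5 comes to 2.15 Å; it is 2.37 Å in the form it leaves and 2.02 Å in the form it reaches. On the forming bond at the saddle point the forecaster said 2.23 Å, which is 0.08 Å too long. In the form it leaves C5-B3 is 1.65 Å, at the transition state 2.00 Å. On the breaking bond at the saddle point the forecaster said 1.83 Å, which is 0.17 Å too short.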